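Where between reactant and product does this step put its transition state?

Here is what you have on the board: `O=C[C:6](/[CH:4]=[CH:1]\[CH:9]=[CH2:10])=[C:3]=[O:7]>>O=C[C:6]1=[CH:4][CH:1]=[CH:9][CH2:10][C:3]1=[O:7]`. The step drawn here, read from left to right, is a six-electron ring closure of a dienylketene to a cyclohexa-2,4-dienone.

Start with the left side. C3 is the central carbon of the ketene unit, double-bonded to both O7 and C6. C6 also carries the formyl group and a single bond to C4. From C4 you walk along the chain: C4-C1 is double, C1-C9 is single, C9-C10 is double, and C10 is a methylene end.

What must change? C3-C10 forms, and nothing breaks. You can see the product ring at once: C3, C6, C4, C1, C9 and C10 make six atoms. Then read the rest off the right side. C6-C4 and C1-C9 rise to double bonds. C3-C6, C4-C1 and C9-C10 drop to single bonds.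

That leaves you with open questions. How long is the new bond at the saddle point? How far has it come? And do the charges on C3 and C10 shift on the way there?

Take the geometry now. The structure at the saddle point has C3-C10 at 2.19 Å at the transition state, and the finished ring has C3-C10 at 1.53 Å at the product end of the path. For the electronic picture, the bond orders are of Wiberg's kind, in the IAO basis and the charges are IAO charges, at B3LYP-D3(BJ)/def2-SVP. On that measure, C3-C10 stands at 29% of its change in bond order at the transition state.

What of the chain? The two bonds bound to become double show C6-C4 with a bond order of 1.20 and C1-C9 with a bond order of 1.24. The three bound to become single show C3-C6 with a bond order of 1.37, C4-C1 with a bond order of 1.62 and C9-C10 with a bond order of 1.60.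

Now the two joining atoms. The path starts with 0.47 e on C3 at the reactant end of the path and -0.29 e on C10. Then come 0.41 e on C3 at the transition state and -0.32 e on C10.

So, back to your opening question. The transition state is early. The path has a single stage.

How high is the climb? For the energies, the level is ωB97M-V/def2-TZVP//B3LYP-D3(BJ)/def2-SVP in the gas phase and the energies are given in free energy (low modes after Grimme, 1 M), unless something else is named; a barrier is counted from the reactant at its lowest located minimum. The calculation gives a barrier of 12.4 kcal/mol in free energy (low modes after Grimme, 1 M) above the reactant at its lowest located minimum at ωB97M-V/def2-TZVP//B3LYP-D3(BJ)/def2-SVP in the gas phase.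

Where does the step end? The ring comes out with a reaction energy in free energy (low modes after Grimme, 1 M) between the separate, relaxed molecules of the two sides at ωB97M-V/def2-TZVP//B3LYP-D3(BJ)/def2-SVP in the gas phase that comes to -22.1 kcal/mol.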